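`CC(=O)c1ccc(/[N:6]=[C:5](\C)[N-:9][N+:4]#[C:7]C)cc1`

Does C7-N6 have to be made, and does any bond among N4, C5, N6, C7 and N9 have to be broken, in `CC(=O)c1ccc(/[N:6]=[C:5](\C)[N-:9][N+:4]#[C:7]C)cc1>>CC(=O)c1ccc(-[n:6]2[c:7](C)[n:4][n:9][c:5]2C)cc1`?

As drawn, from left to right, this step is a ring closure of an N-imidoyl nitrile imine to a 4H-1,2,4-triazole.

C7-N6 is the new bond: C7 and N6 stand unbonded on the left and bonded on the right. No pair of labelled atoms bonded on the left stands unbonded on the right, and the drawing has no bond that breaks.

What is the molecule on the left? It is an open chain with two formal charges. N6 carries a benzene ring with an acetyl group para to it, and N6 is double-bonded to C5. C5 bears a methyl group and a single bond to N9. N9 has a formal negative charge and is bonded to N4, which has a formal positive charge. N4 is triple-bonded to C7, and C7 bears a methyl group.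

What is the molecule on the right? It is neutral, and its core is a five-membered ring of three nitrogens and two carbons. The ring atoms run N6, C7, N4, N9, C5.

How do the drawn bonds of that ring read in a Kekulé form? C5-N6 drops to a single bond. N9-C5 rises to a double bond. C7-N4, triple on the left, is a double bond on the right.

What stands at the reacting atoms in the product? N6 has three bonds to carbon: to C5, to C7 and to the benzene ring. The methyl group on C7 and the benzene ring on N6 stand on neighbouring ring atoms. N4 and N9 stand side by side and carry no substituent.

The comparison is of electronic energies in the gas phase; by reaction energy is meant the difference between the reactant and the product, each at its lowest located minimum; one set of geometries, optimised at B3LYP-D3(BJ)/def2-SVP, serves both levels. For this step the calculation gives a reaction energy of -49.3 kcal/mol at B3LYP-D3(BJ)/def2-SVP and of -48.1 kcal/mol at B3LYP-D3(BJ)/def2-TZVP, a shift of +1.2 kcal/mol. Among the 33 steps counted for this class, the shift has its median at +1.2 kcal/mol; +1.0 kcal/mol to +2.2 kcal/mol holds eight of ten; this step, one of those counted, lies inside that span. For a further step in this class, add 1.2 kcal/mol to the value at B3LYP-D3(BJ)/def2-SVP, and the result estimates its reaction energy at B3LYP-D3(BJ)/def2-TZVP, give or take 1.0 kcal/mol, as far as that span reaches from the median; the margin is on the shift between the two levels alone, not on how accurate either level is. On this step -49.3 kcal/mol plus 1.2 kcal/mol gives -48.1 kcal/mol, which is the value computed at B3LYP-D3(BJ)/def2-TZVP to the tenth. This step's reaction energy is better taken from ωB97M-V/def2-TZVP, which on the same geometries gives -56.8 kcal/mol.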